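A: Start with the groups around the ring in `CC(C)C[C:1]1=[CH:5][CH2:4][C:2](=O)[O:9][C@H:3]1C>>CC(C)C/[C:1]([CH:5]=[CH2:4])=[CH:3]/C.O=[C:2]=[O:9]`. An isobutyl group sits on C1 and a methyl group on C3. C2 carries the carbonyl oxygen and is joined to the ring oxygen O9, while C5 and C4 carry hydrogens and no other group.

B: What is the ring itself?

A: The lactone ring as drawn has six members. Going round it, C1 is double-bonded to C5, C5 is joined to C4, C4 to C2, C2 to O9, O9 to C3, and C3 back to C1.

B: And the other side of the arrow?

A: In `[CH2:4]=[CH:5]/[C:1](=[CH:3]\C)CC(C)C` the chain runs C4, C5, C1, C3, the isobutyl group stays on C1, and the methyl group stays on C3. C2 and O9 leave in `O=C=O`.

B: Then list the bonds.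

A: C4-C2 breaks and C3-O9 breaks. C4-C5 rises to a double bond, C1-C3 rises to a double bond, and O9-C2 rises to a double bond. C5-C1 drops to a single bond.

A: As drawn, from left to right, this step is a retro-hetero-Diels-Alder loss of carbon dioxide from a 3,6-dihydro-2-pyranone to a diene.

B: What would one expect from these structures alone?

A: The forecaster reasoned that the electrons would reorganize through a single cyclic transition state. It expected one passage over one barrier, with no intermediate. The two breaking bonds were expected to move out of step. The forecaster argued that stretching C3-O9 should put positive character on C3 and negative character on the oxygen. The methyl group and the adjacent alkene should support that positive character, and the isobutyl group on C1 should reinforce the effect.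

B: And the other bond?

A: The forecaster expected C4-C2 to lag, since its breaking should be what finally frees the carbon dioxide.

B: What about the height of the barrier and its place on the path?

A: The forecaster thought that this loss of carbon dioxide would need strong heating. It reasoned that delocalization in the cyclic transition state should keep the barrier beneath that of a simple bond homolysis. The strong double bond of carbon dioxide was thought to pay for the two sigma bonds lost. The forecaster concluded that the reaction should be close to thermoneutral and that the transition state should sit near the middle of the path.

B: Then let us walk along the path. What are the terms?

A: Barriers are counted from the minimum at the reactant end of the path; unless something else is named they are given in electronic energy, in the gas phase, at B3LYP-D3(BJ)/def2-SVP. The bond orders are of Wiberg's kind, in the IAO basis and the charges are IAO charges.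

B: Take the two ring bonds that break. Where do they stand near the start of the stretch?

A: At 1% of the stretch of the path in which the bonds change the electronic energy at B3LYP-D3(BJ)/def2-SVP in the gas phase is 12.3 kcal/mol above the minimum at the reactant end of the path, with C4-C2 at 1.53 Å (bond order 0.94), C3-O9 at 1.60 Å (0.83).

B: How high is the pass?

A: The calculation gives a barrier in electronic energy above the minimum at the reactant end of the path at B3LYP-D3(BJ)/def2-SVP in the gas phase that comes to 42.3 kcal/mol. Beside it stands a barrier in electronic energy above the minimum at the reactant end of the path at ωB97M-V/def2-TZVP//B3LYP-D3(BJ)/def2-SVP in the gas phase that comes to 49.5 kcal/mol. The blind forecast of 33.0 kcal/mol for the barrier in electronic energy above the minimum at the reactant end of the path at B3LYP-D3(BJ)/def2-SVP in the gas phase lies 9.3 kcal/mol under the calculated value.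

B: Where does the saddle point sit?

A: The transition state lies at 55% of the stretch of the path in which the bonds change. The blind forecast that the transition state would be central holds: judged by how far the bond changes have come, the transition state is central.

B: How many stages does the profile have?

A: The forecast that the path would run in one stage holds: the path runs in one stage.

B: Do the two breaking bonds go one after the other?

A: Look at the midpoint of each change: C3-O9 reaches half of its change at 40% of the stretch of the path in which the bonds change, and C4-C2 reaches half of its change at 64% of that stretch. The blind forecast that C3-O9 would change before C4-C2 along the path holds: along the path C4-C2 lags behind C3-O9.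

B: Where do C4-C2 and C3-O9 stand toward the close of the stretch?

A: At 99% of the stretch of the path in which the bonds change the electronic energy at B3LYP-D3(BJ)/def2-SVP in the gas phase is 20.3 kcal/mol above the minimum at the reactant end of the path, with C4-C2 at 2.34 Å (bond order 0.09), C3-O9 at 2.57 Å (0.01). The point at 99% of that stretch is not the path's end: its energy stands 18.8 kcal/mol above the minimum at the product end of the path. The step carries a reaction energy of 1.5 kcal/mol in electronic energy between the minima at the two ends of the path at B3LYP-D3(BJ)/def2-SVP in the gas phase.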